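`C=C/[CH:7]=[N+:3](/C)[O-:6].C[C:4](C)=[CH:5]C(=O)C(F)(F)F`

Start with the alkene. C4 carries two methyl groups, and C5 carries one hydrogen and the trifluoroacetyl group, whose carbonyl carbon stands right next to C5 and whose trifluoromethyl group lies one atom further out. On the other partner, C7 carries a hydrogen and a vinyl group and is double-bonded to N3. N3 carries a methyl group and a formal positive charge, and O6, bonded to N3, bears the formal negative charge.

The reaction as drawn is `C=C/[CH:7]=[N+:3](/C)[O-:6].C[C:4](C)=[CH:5]C(=O)C(F)(F)F>>C=C[C@H:7]1[N:3](C)[O:6][C@@H:5](C(=O)C(F)(F)F)[C:4]1(C)C`.

As drawn, from left to right, this step is a 1,3-dipolar cycloaddition of a nitrone to an alkene.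

The new bonds are C7-C4 and O6-C5, so two bonds form and a ring of five atoms closes through C7, N3, O6, C5 and C4. C7-N3 drops to a single bond, and so does C4-C5. The vinyl double bond stays as drawn in the product. The transition state in this calculation is exo, with the trifluoroacetyl carbonyl s-cis to the reacting C4-C5 double bond.

How hard is it to bring these two molecules over that saddle point? And when one saddle point can be quoted in several ways, what does each way of quoting it say?

What follows is electronic energy at ωB97M-V/def2-TZVP on geometries from B3LYP-D3(BJ)/def2-SVP in the gas phase, with each barrier counted from the separated molecules, wherever nothing else is named. The calculation gives this saddle point an 18.8 kcal/mol barrier at ωB97M-V/def2-TZVP//B3LYP-D3(BJ)/def2-SVP in the gas phase, in electronic energy, above the separated molecules.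

What changes when the kind of energy changes? Take the corrections one at a time. With zero-point energy included, the saddle point carries a 20.3 kcal/mol barrier at ωB97M-V/def2-TZVP//B3LYP-D3(BJ)/def2-SVP in the gas phase, in electronic energy with zero-point energy, above the separated molecules. Enthalpy brings a 19.6 kcal/mol barrier at ωB97M-V/def2-TZVP//B3LYP-D3(BJ)/def2-SVP in the gas phase, in enthalpy, above the separated molecules. Free energy is the next kind to look at, and here the saddle point carries a 34.4 kcal/mol barrier at ωB97M-V/def2-TZVP//B3LYP-D3(BJ)/def2-SVP in the gas phase, in free energy (harmonic, 1 atm), above the separated molecules.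

The soft vibrations can be handled another way. The treatment of low modes after Grimme gives each vibration an entropy between that of a harmonic oscillator and that of a free rotor, closer to the rotor the softer the vibration, while zero-point energy and enthalpy stay harmonic. With that treatment the saddle point carries a 35.0 kcal/mol barrier at ωB97M-V/def2-TZVP//B3LYP-D3(BJ)/def2-SVP in the gas phase, in free energy (low modes after Grimme, 1 atm), above the separated molecules.

The standard state is the last choice. Changing it leaves a 32.5 kcal/mol barrier at ωB97M-V/def2-TZVP//B3LYP-D3(BJ)/def2-SVP in the gas phase, in free energy (harmonic, 1 M), above the separated molecules. The same change, with the low modes treated as above, leaves a 33.1 kcal/mol barrier at ωB97M-V/def2-TZVP//B3LYP-D3(BJ)/def2-SVP in the gas phase, in free energy (low modes after Grimme, 1 M), above the separated molecules.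

Where does the step lead, once the ring has closed? The path ends with a reaction energy of -10.9 kcal/mol at ωB97M-V/def2-TZVP//B3LYP-D3(BJ)/def2-SVP in the gas phase, in electronic energy, between the minima at the two ends of the path. The other method reports a reaction energy of 0.4 kcal/mol at B3LYP-D3(BJ)/def2-SVP in the gas phase, in electronic energy, between the minima at the two ends of the path.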